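`CC(C)(C)[N+:6](=[CH2:8])[O-:1].Br[C:7]#[CH:5]>>CC(C)(C)[N:6]1[CH2:8][C:7](Br)=[CH:5][O:1]1`

`CC(C)(C)[N+:6](=[CH2:8])[O-:1].C[C:7]#[CH:5]>>CC(C)(C)[N:6]1[CH2:8][C:7](C)=[CH:5][O:1]1`

As drawn, from left to right, either reaction is a 1,3-dipolar cycloaddition of a nitrone to an alkyne.

Common to the bromo member and the methyl member is the nitrone: a tert-butyl group stands on N6, which is drawn with a positive formal charge, O1 is bonded to N6 and carries a negative formal charge, and the methylene end, C8, is double-bonded to N6. Also common is the alkyne's terminal carbon, C5, which bears one hydrogen and is triple-bonded to C7. In each member two bonds form, C8-C7 and O1-C5. C8-N6 drops to a single bond, and C7-C5 drops to a double bond. Nothing is broken outright, and the drawn products carry no formal charges. The one group that is changed is the substituent on C7: a bromine atom in the bromo member, whose alkyne is bromoethyne, and a methyl group in the methyl member, whose alkyne is propyne. This group sits directly on an atom that gains a bond, the new one to C8. Each product is a five-membered ring of O1, N6, C8, C7 and C5, with the tert-butyl group on N6, a double bond between C7 and C5, and the changed group on C7.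

The geometries come from B3LYP-D3(BJ)/def2-SVP for both levels; for either member a barrier is the height above the separated molecules; gaps of 1.0 kcal/mol or less are left uncalled; every barrier below is an electronic energy in the gas phase.

At B3LYP-D3(BJ)/def2-SVP, the bromo member has a barrier of 7.0 kcal/mol and the methyl member one of 11.3 kcal/mol: the bromo member has the lower one, by 4.3 kcal/mol.

For the bromo member the barrier at B3LYP-D3(BJ)/def2-TZVP is 10.9 kcal/mol, for the methyl member it is 15.6 kcal/mol; the bromo member's is the lower by 4.7 kcal/mol.

Between B3LYP-D3(BJ)/def2-SVP and B3LYP-D3(BJ)/def2-TZVP the two barriers move by +3.9 kcal/mol (the bromo member) and +4.3 kcal/mol (the methyl member): the gap (the methyl member's barrier less the bromo member's) goes from +4.3 kcal/mol to +4.7 kcal/mol and so moves by 0.4 kcal/mol.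

For the 266 pairs counted in this class, which 274 reactions make up, a gap moves by 0.4 kcal/mol in the median where a barrier moves by 4.9 kcal/mol (sizes alone), and by 0.8 kcal/mol or less in eight pairs of ten; the order that is called at B3LYP-D3(BJ)/def2-SVP, in 183 pairs, stands at B3LYP-D3(BJ)/def2-TZVP in 165, is turned round in none and is too close to call in 18; the count holds this pair too.

Where a further pair of the class comes in, carry the gap over from B3LYP-D3(BJ)/def2-SVP to B3LYP-D3(BJ)/def2-TZVP unchanged and allow 0.8 kcal/mol, which covers eight cases of ten; the barriers themselves move at least twice as far: 4.9 kcal/mol in the median against 0.4 kcal/mol; these numbers leave aside how near either level comes to the truth.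

The gap of this pair moves by 0.4 kcal/mol, which lies within the 0.8 kcal/mol of eight in ten; the bromo member has the lower barrier at B3LYP-D3(BJ)/def2-SVP and at B3LYP-D3(BJ)/def2-TZVP alike: the order holds.

How often such an estimate holds was counted on some computed cases of the class; for further cases it may hold less often.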